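`C[C:6]#[N+:8][N-:5]/[CH:7]=[N:4]/c1ccco1`

The reactant is an open chain with a different group at each end. A methyl group sits on C6, and C6 is drawn with a triple bond to N8, which carries the formal positive charge. N5, next to N8, carries the formal negative charge and is bonded to C7. C7 bears one hydrogen and is drawn with a double bond to N4, and N4 carries a furan ring through the ring carbon next to the ring oxygen. The net charge of the molecule is zero. The reaction as drawn is `C[C:6]#[N+:8][N-:5]/[CH:7]=[N:4]/c1ccco1>>C[c:6]1[n:8][n:5][cH:7][n:4]1-c1ccco1`. The step drawn here, read from left to right, is a ring closure of an N-imidoyl nitrile imine to a 4H-1,2,4-triazole.

The one bond drawn as new is C6-N4: it joins the carbon with the methyl group to the nitrogen with the furan ring, the two ends of the chain. The product as drawn holds a five-membered ring with three nitrogen atoms and two carbon atoms, and the furan ring is bonded to one of these nitrogens. The methyl group and the hydrogen keep their places on C6 and C7. In the reactant C6-N8 is drawn as a triple bond, N5-C7 as a single bond and C7-N4 as a double bond; in the product each of these lies in the ring. No atom leaves and none enters, so reactant and product are isomers.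

The open questions concern the path between these two structures. Bond changes along that path need a yardstick: the bond orders are of Wiberg's kind, in the IAO basis. Energies need one as well: barriers are counted from the minimum at the reactant end of the path; unless something else is named they are given in electronic energy, in the gas phase, at B3LYP-D3(BJ)/def2-SVP. Along the path the bonds change in one stage. Where does the transition state lie? The transition state lies at 17% of the stretch of the path in which the bonds change. How far has the bond change come at that point? Judged by how far the bond change has come at the transition state, 12% (under 40% early, over 60% late), the transition state is early; the per cent of the stretch says where it lies on the way, which is another measure. How high does the transition state stand? The calculation finds a barrier of 6.9 kcal/mol in electronic energy above the minimum at the reactant end of the path at B3LYP-D3(BJ)/def2-SVP in the gas phase and a barrier of 4.9 kcal/mol in electronic energy above the minimum at the reactant end of the path at ωB97M-V/def2-TZVP//B3LYP-D3(BJ)/def2-SVP in the gas phase.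

The bond to watch along the path is C6-N4, which joins C6 and N4. 24% into the stretch of the path in which the bonds change, the electronic energy at B3LYP-D3(BJ)/def2-SVP in the gas phase stands at 6.7 kcal/mol above the minimum at the reactant end of the path; C6-N4 is 2.35 Å long (bond order 0.24). At what point of the stretch does C6-N4 reach half of its change? C6-N4 reaches half of its change at 57% of the stretch of the path in which the bonds change. The atoms to look at once more are C6 and N4. 77% into the stretch of the path in which the bonds change, the electronic energy at B3LYP-D3(BJ)/def2-SVP in the gas phase stands at 13.0 kcal/mol below the minimum at the reactant end of the path; C6-N4 is 1.71 Å long (bond order 0.87). At 77% of that stretch the path is not yet at its end: the energy there lies 30.9 kcal/mol above the minimum at the product end of the path. For the step as a whole, the path has a reaction energy in electronic energy between the minima at the two ends of the path at B3LYP-D3(BJ)/def2-SVP in the gas phase that comes to -43.9 kcal/mol. This step's reaction energy is better taken from ωB97M-V/def2-TZVP, which on the same geometries gives -52.8 kcal/mol.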